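`COC[C@H]1C[C@@:6]2(C(=O)OC)[CH:8]=[CH:2][C@@H:7]1[O:4][C:1]2=O`

The bonds to account for are C6-C1 and C7-O4 in the reaction `COC[C@H]1C[C@@:6]2(C(=O)OC)[CH:8]=[CH:2][C@@H:7]1[O:4][C:1]2=O>>COC[C@H]1C[C:6](C(=O)OC)=[CH:8][CH:2]=[CH:7]1.O=[C:1]=[O:4]`. The step drawn here, read from left to right, is a retro-Diels-Alder loss of carbon dioxide from the bicyclic adduct of a 2-pyrone and an alkene. The reactant is a bicyclic lactone with C6 and C7 as its bridgeheads, joined by three bridges of two atoms each: C1 and O4 of the lactone, the alkene carbons C8 and C2, and a saturated pair made up of a methylene carbon on C6 and a methine carbon on C7. C6 bears a methyl ester group and C1, the carbonyl carbon of the lactone. C7 bears one hydrogen and O4, the ring oxygen of the lactone. The methine carbon next to C7 carries a methoxymethyl group. C6-C1 breaks and C7-O4 breaks, and no bond forms between atoms that were unbonded in the reactant. C1 leaves with O4 and its carbonyl oxygen as carbon dioxide, in which O4-C1 rises to a double bond. The remaining six-membered carbocycle is a conjugated cyclohexadiene: C6-C8 rises to a double bond, C2-C7 rises to a double bond, and C8-C2 drops to a single bond. The stereocentres at C6 and C7 of the reactant are gone in this diene, where both atoms are trigonal and the methyl ester group stands on C6, one end of the diene. The structures are the gas-phase ones throughout, and a solvent model is laid on them in single-point calculations; the zero of every barrier is the reactant at its lowest located minimum; all barriers rest on electronic energies from B3LYP-D3(BJ)/def2-SVP. From the gas phase to a conductor-like polarizable continuum model of acetonitrile this step's barrier goes from 30.5 kcal/mol to 28.3 kcal/mol, a shift of -2.2 kcal/mol with the change of medium. In the class as counted, 400 steps, the same change of medium shifts the barrier by -1.8 kcal/mol in the median, and by -2.4 kcal/mol to -0.8 kcal/mol in eight of ten; this step belongs to those counted and lies within that span. As for a further step of this class, take 1.8 kcal/mol off its barrier in the gas phase to estimate the one in the conductor-like model of acetonitrile, in most cases within 1.0 kcal/mol (so far does the span reach from its median); the margin is as wide as the shift scatters in the class and says nothing of a model's accuracy; the margin of this class is larger than half of its median shift (1.0 kcal/mol against 1.8 kcal/mol): in eight of ten counted steps the barrier shifts the same way, by -2.4 kcal/mol at one end and -0.8 kcal/mol at the other. Taking this step as the case, 30.5 kcal/mol less 1.8 kcal/mol is 28.7 kcal/mol; in the conductor-like model of acetonitrile the calculation finds 28.3 kcal/mol, so that 0.4 kcal/mol lies between the two, inside the margin; had nothing been taken off, 2.2 kcal/mol would lie between the two.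

How often such an estimate holds was counted on some computed cases of the class; for further cases it may hold less often.

This step's gas-phase barrier is better taken from ωB97M-V/def2-TZVP, which on the same geometries gives 37.9 kcal/mol.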